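The tert-butyl member: `CC(C)(C)[N+:9]([BH3-:8])=[C:3](C)C>>CC(C)(C)[N:9]([BH2:8])[CH:3](C)C`. The pentafluorophenyl member: `C[C:3](C)=[N+:9](c1c(F)c(F)c(F)c(F)c1F)[BH3-:8]>>C[CH:3](C)[N:9](c1c(F)c(F)c(F)c(F)c1F)[BH2:8]`. The two reactions drawn here belong to one class: read from left to right, each is a hydride shift from boron to carbon in the Lewis adduct of a borane and an imine.

Both reactants share one core. A boron atom, B8, carries three hydrogens, one of them H8, and is bonded to the imine nitrogen N9. N9 is doubly bonded to C3, and C3 bears two methyl groups. As drawn, N9 has a formal positive charge and B8 a formal negative charge. In both the tert-butyl member and the pentafluorophenyl member, the H8-C3 bond forms and the B8-H8 bond breaks, and C3-N9 drops to a single bond. The one group that is changed sits on N9. In the tert-butyl member, N9 is bonded to the central carbon of a tert-butyl group; in the pentafluorophenyl member, it is bonded to a ring carbon of a pentafluorophenyl group, a benzene ring with five fluorine atoms. The changed group is thus attached directly to a reacting atom, and N9 is in turn bonded to both B8 and C3, the two atoms between which H8 passes. Each product is a neutral molecule with no formal charges as drawn. Its N9 has three single bonds: to B8, which now bears two hydrogens; to C3, now the central carbon of an isopropyl group; and to the tert-butyl or pentafluorophenyl group.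

A barrier means, for both members, the height above the reactant at its lowest located minimum; every barrier below is an electronic energy at B3LYP-D3(BJ)/def2-SVP; which barrier is the lower is said only for gaps over 1.0 kcal/mol; the geometries come from the gas phase for both media. The tert-butyl member's barrier stands at 21.2 kcal/mol and the pentafluorophenyl member's at 26.7 kcal/mol in the gas phase; the gap is 5.5 kcal/mol, and the lower barrier is the tert-butyl member's. For the tert-butyl member the barrier in a conductor-like polarizable continuum model of toluene is 22.8 kcal/mol, for the pentafluorophenyl member it is 28.1 kcal/mol: the tert-butyl member has the lower barrier, by 5.3 kcal/mol. The barriers move by +1.6 kcal/mol for the tert-butyl member and by +1.4 kcal/mol for the pentafluorophenyl member between the gas phase and the conductor-like model of toluene; the pentafluorophenyl member's barrier less the tert-butyl member's makes a gap of +5.5 kcal/mol before the change and of +5.3 kcal/mol after, a move of 0.2 kcal/mol. Across 115 counted pairs of 80 reactions in this class, a barrier's move has a median size of 1.4 kcal/mol, a gap's move one of 0.3 kcal/mol, and eight of ten gaps move by no more than 0.6 kcal/mol; counted over the 75 pairs whose gap is called in the gas phase: the same order in the conductor-like model of toluene in 71, the other order in none, too close to call in 4; this pair is among those counted. Where a further pair of the class comes in, the estimate of the gap in the conductor-like model of toluene is the gap in the gas phase, to within 0.6 kcal/mol in eight cases of ten; a single barrier is another matter: its median move, 1.4 kcal/mol, is at least twice the gap's, 0.3 kcal/mol; these numbers leave aside how near the continuum model comes to the truth. For this pair the gap's move is 0.2 kcal/mol: within the 0.6 kcal/mol that covers eight cases of ten; the tert-butyl member has the lower barrier in the gas phase and in the conductor-like model of toluene alike: the order holds.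

How often such an estimate holds was counted on some computed cases of the class; for further cases it may hold less often.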